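`[H]/[N:16]=[C:1](\[C-:6]=C)[C:14](=[CH2:12])[CH2+:10]>>C=[C:6]=[C:1]=[NH:16].[CH2:12]=[C:14]=[CH2:10]` is the first reaction on our board, and `C[C:2](=O)[N+:7](O)([O-:11])[CH:9](C)[OH:8]>>C[CH:9]=[O:8].C[C:2](=O)[N:7](O)[OH:11]` is the second. We take the named atoms of each left-hand molecule in turn. N16 is an imine nitrogen; it carries one hydrogen and a double bond to C1. C1 is the imine carbon, and its two other neighbours are C6 and C14. C6 is drawn as a carbanion with a formal minus charge; it bears no hydrogen and stands in a double bond to an unlabelled methylene end. C14 is the central carbon of a three-carbon unit. It holds C12, a methylene end joined to it by a double bond, and C10, a methylene end with a formal plus charge. Read whole, the molecule is an imine whose carbon carries a vinyl-type carbanion on one side and, through its central carbon, an allyl-type cation on the other. The two formal charges cancel, and six carbons and one nitrogen make up the heavy atoms. Counting off the drawing, we find two hydrogens on each of three methylene ends and one on N16: seven bonds to hydrogen.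

In the second reaction the centre of the molecule is N7, a nitrogen with four neighbours and a formal plus charge. One neighbour is C2, the carbonyl carbon of an acetyl group. Another is an unlabelled hydroxyl oxygen. The third is O11, an oxygen with a formal minus charge. The fourth is C9, a carbon that carries one hydrogen, a methyl group and O8. O8 is a hydroxyl oxygen, and H8 is the hydrogen on it. Four carbons, four oxygens and one nitrogen make up the heavy atoms here. Counting again, we find three hydrogens on each of two methyl groups, one on C9, one on O8 and one on the hydroxyl group at N7: nine bonds to hydrogen.

Now we read across the arrow of the first reaction. Two molecules stand on the right, and the left-hand molecule comes apart at one place: C1-C14 breaks. One fragment keeps N16, C1, C6 and the methylene end on C6. In it C1-C6 rises to a double bond, and the chain now runs from the methylene end through C6 and C1 to N16 with a double bond at every link. The other fragment keeps C10, C14 and C12. There C10-C14 rises to a double bond, and the three carbons make up an allene. N16-C1 and C12-C14 are drawn double on both sides of the arrow, and we leave them there. Every hydrogen stays on the atom that held it, and both formal charges are gone at the end.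

Across the arrow of the second reaction, two bonds break and one forms. N7-C9 breaks, and the molecule parts between the nitrogen and C9. H8-O8 breaks on the hydroxyl group, and O11-H8 forms, which carries H8 from O8 across to O11. C9-O8 rises to a double bond, and the fragment around C9 is acetaldehyde, with its methyl group and its hydrogen in place. The other fragment keeps C2, N7 and O11: an acetyl group on a nitrogen that now bears two hydroxyl groups, the old one and the new one built on O11. N7-C2 is drawn single on both sides of the arrow. The formal plus on N7 and the formal minus on O11 are gone at the end.

Side by side, the drawings have several features in common. Each left-hand molecule is neutral overall and bears a formal plus and a formal minus on different atoms, and each ends as two uncharged molecules. Each comes apart at one bond between heavy atoms, C1-C14 in one drawing and N7-C9 in the other, and neither drawing holds a ring. They part in their atoms. One pair of formal charges sits on carbons, C6 and C10, with C1 and C14 between them; the other sits on N7 and O11, bonded to each other. Carbonyl groups and hydroxyl groups run through the second reaction, and the other holds neither. The end products differ too: two chains of cumulated double bonds on one side, an aldehyde and a doubly hydroxylated amide on the other. Between our two drawings, in the second reaction a hydrogen is among the atoms whose bonds form or break, in the first reaction none is; both start from one molecule and end as more than one; the two are paired because their electronic barriers lie within 5.0 kcal/mol, their heavy atoms within three, they share no molecule and are not of one class.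

Both left-hand molecules now go to the calculation in the form we have drawn. The level is ωB97M-V/def2-TZVP on geometries from B3LYP-D3(BJ)/def2-SVP in the gas phase throughout; each barrier is counted from the minimum at the reactant end of the path. Zero-point and thermal terms come from a frequency calculation at B3LYP-D3(BJ)/def2-SVP, at 298.15 K. From electronic energy to free energy, the first reaction's barrier in kcal/mol reads 7.4 (electronic energy), 5.9 (zero-point energy added), 5.8 (enthalpy), 6.6 (free energy, harmonic, 1 atm), 6.2 (free energy, low modes after Grimme, 1 M). The barrier of the second reaction, kind by kind, in kcal/mol: 7.5 (electronic energy), 4.6 (with zero-point energy), 4.4 (enthalpy), 4.6 (free energy, harmonic, 1 atm), 4.8 (free energy, low modes after Grimme, 1 M).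

Each drawing has one molecule on the left of its arrow. A move of the standard state from 1 atm to 1 M changes neither free-energy barrier: one species goes in and one saddle point comes out in each reaction. Apart from the standard state, the last step moves the first reaction's barrier by about -0.4 and the second's by about +0.1 kcal/mol: the low modes' treatment after Grimme.

The two barriers, within 1.0 kcal/mol of each other in electronic energy, lie 1.4 kcal/mol apart in free energy (low modes after Grimme, 1 M), the first reaction's the higher. Step by step, the first reaction's barrier less the second's changes by +1.4 with zero-point energy, by +0.1 on the way to enthalpy, by +0.6 on the way to free energy and by -0.6 kcal/mol in the last step: together +1.5 kcal/mol, from -0.1 kcal/mol in electronic energy to +1.4 kcal/mol in free energy (low modes after Grimme, 1 M); a plus raises the first reaction's barrier against the second's. The largest of the four parts is that of zero-point energy; among pairs of this kind (a hydrogen at the changing bonds in one reaction alone; both from one molecule to more than one) drawn as this one is, computed alike, in which one step leads at all, it is that step in 81 of every 100; zero-point energy and the last step pull against each other. Zero-point energy shifts the second reaction's barrier by -2.9 and the first reaction's by -1.5 kcal/mol; 1.4 kcal/mol lies between the two steps, and the lower one is the second reaction's.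

In the second reaction as drawn, H8-O8 is the hydroxyl bond at O8, and O8 sits on C9, the carbon bonded to N7. The first reaction has seven modes above 2,500 cm-1 in the reactant and seven at the saddle point; the second has nine and eight; in both the first count equals the number of bonds to hydrogen atoms; the second reaction has one such mode fewer at its saddle point and one bond to hydrogen that breaks, H8-O8; the first reaction has none fewer and none that breaks. Split in each drawing between the bonds to hydrogen and everything else, the first reaction's zero-point step has 0.0 from the modes above 2,500 cm-1 and -1.5 kcal/mol from all other modes together, the second's -5.4 and +2.5 kcal/mol: the part of the modes above 2,500 cm-1 is the lower in the second reaction, by 5.4 kcal/mol. In our pair, with H8 among the changing atoms of the second reaction, the zero-point step is the lower where a hydrogen is among the atoms whose bonds form or break, as in 82 of 100 pairs of this kind; here every pair of the kind is counted, whichever step leads, and only the two zero-point steps are compared. The modes above 2,500 cm-1 are the stretches of the bonds to hydrogen; in the second reaction the hydrogen whose bond breaks has no such stretch at the saddle point, and that stretch's zero-point energy comes off the barrier; all other modes together take back 4.0 kcal/mol of the 5.4 kcal/mol that the modes above 2,500 cm-1 put between the two zero-point steps.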